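Looking at `C[C@@:9]1(Cl)[CH:1]=[CH:6][C:2]1=O>>C/[C:9](Cl)=[CH:1]/[CH:6]=[C:2]=O`: on the left, C9 carries a methyl group and a chlorine, and its ring neighbours are the carbonyl carbon C2 and the alkene carbon C1. C6 is the other alkene carbon and joins C1 to C2. The ring on the left has four members. As drawn, from left to right, this step is an electrocyclic ring opening of a cyclobutenone to a vinylketene. So C2-C9 breaks, C2-C6 rises to a double bond, C1-C9 rises to a double bond and C6-C1 drops to a single bond.

Two questions for later me: what number is "the barrier" of this one saddle point, and how does it move when I swap the kind of energy or the level of theory?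

The setting, unless another is named: electronic energy, ωB97M-V/def2-TZVP//B3LYP-D3(BJ)/def2-SVP, the gas phase, with a barrier measured from the reactant at its lowest located minimum. On that footing, the calculation gives a 35.4 kcal/mol barrier at ωB97M-V/def2-TZVP//B3LYP-D3(BJ)/def2-SVP in the gas phase, in electronic energy, above the reactant at its lowest located minimum.

Now walk through the kinds of energy, one at a time. Zero-point energy comes in with a 33.5 kcal/mol barrier at ωB97M-V/def2-TZVP//B3LYP-D3(BJ)/def2-SVP in the gas phase, in electronic energy with zero-point energy, above the reactant at its lowest located minimum. Enthalpy is next, with a 33.6 kcal/mol barrier at ωB97M-V/def2-TZVP//B3LYP-D3(BJ)/def2-SVP in the gas phase, in enthalpy, above the reactant at its lowest located minimum. Free energy brings a 33.2 kcal/mol barrier at ωB97M-V/def2-TZVP//B3LYP-D3(BJ)/def2-SVP in the gas phase, in free energy (harmonic, 1 atm), above the reactant at its lowest located minimum. The low-mode treatment brings a 33.2 kcal/mol barrier at ωB97M-V/def2-TZVP//B3LYP-D3(BJ)/def2-SVP in the gas phase, in free energy (low modes after Grimme, 1 atm), above the reactant at its lowest located minimum. For a dissolved species, the standard state of a free energy is the fixed reference concentration at which that species is taken to stand. Moving to the other standard state gives a 33.2 kcal/mol barrier at ωB97M-V/def2-TZVP//B3LYP-D3(BJ)/def2-SVP in the gas phase, in free energy (harmonic, 1 M), above the reactant at its lowest located minimum. With the low-mode treatment as well, that becomes a 33.2 kcal/mol barrier at ωB97M-V/def2-TZVP//B3LYP-D3(BJ)/def2-SVP in the gas phase, in free energy (low modes after Grimme, 1 M), above the reactant at its lowest located minimum.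

The same walk can be made at the geometry's own level, this time in shifts. There, the barrier, counted from the reactant at its lowest located minimum, falls by 1.9 kcal/mol when electronic energy with zero-point energy takes the place of electronic energy at B3LYP-D3(BJ)/def2-SVP in the gas phase. For enthalpy, the barrier, counted from the reactant at its lowest located minimum, falls by 1.8 kcal/mol when enthalpy takes the place of electronic energy at B3LYP-D3(BJ)/def2-SVP in the gas phase. For free energy, the barrier, counted from the reactant at its lowest located minimum, falls by 2.2 kcal/mol when free energy (harmonic, 1 atm) takes the place of electronic energy at B3LYP-D3(BJ)/def2-SVP in the gas phase.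

Next, hold the structures fixed and swap only the level of theory. Side by side, level after level on the same structures (the saddle point and the minima on both sides, from B3LYP-D3(BJ)/def2-SVP), the barrier in electronic energy above the reactant at its lowest located minimum in the gas phase reads 32.1 kcal/mol at B3LYP-D3(BJ)/def2-SVP, 35.3 kcal/mol at M06-2X/6-311+G(d,p), 36.1 kcal/mol at M06-2X/6-31G(d), 37.3 kcal/mol at ωB97X-D/def2-SVP and 35.4 kcal/mol at ωB97M-V/def2-TZVP. Set against the level that produced the geometries, in electronic energy in the gas phase, the change from B3LYP-D3(BJ)/def2-SVP to M06-2X/6-311+G(d,p)//B3LYP-D3(BJ)/def2-SVP raises the barrier, counted from the reactant at its lowest located minimum, by 3.2 kcal/mol. Likewise, in electronic energy in the gas phase, the change from B3LYP-D3(BJ)/def2-SVP to M06-2X/6-31G(d)//B3LYP-D3(BJ)/def2-SVP raises the barrier, counted from the reactant at its lowest located minimum, by 4.0 kcal/mol. And in electronic energy in the gas phase, the change from B3LYP-D3(BJ)/def2-SVP to ωB97X-D/def2-SVP//B3LYP-D3(BJ)/def2-SVP raises the barrier, counted from the reactant at its lowest located minimum, by 5.2 kcal/mol.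

Last question: where does the step lead? The step has a reaction energy of -4.9 kcal/mol at ωB97M-V/def2-TZVP//B3LYP-D3(BJ)/def2-SVP in the gas phase, in electronic energy, between the minima at the two ends of the path. The same step shows a reaction energy of -8.9 kcal/mol at B3LYP-D3(BJ)/def2-SVP in the gas phase, in electronic energy, between the minima at the two ends of the path.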